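A quinoline frame, a benzene ring fused to a pyridine ring, forms the core of this molecule. A third ring, also a benzene, hangs from the pyridine ring by a single bond, and a phenoxy group at its meta position brings in the fourth ring through an oxygen bridge. The pyridine ring carries a hydroxyl group beside its ring nitrogen, and the fused benzene ring carries a chlorine atom. The whole reads `[Cl:7][CH2:4][C:2](=[O:6])[NH:3][c:1]1c2ccc(cc2nc(c1-c1cccc(Oc2ccccc2)c1)O)Cl`. C1 belongs to the pyridine ring, between the fusion carbon and the carbon that bears the third ring. N3 on C1 bears H3 and the carbonyl carbon C2, which holds O6 and the chloromethyl carbon C4 with Cl7.

What happens here is a rotation around the bond from carbon to nitrogen of an N-aryl amide. The moving bond is C2-N3: O6 and C4 stand on its carbon end, C1 and H3 on its nitrogen end, and the third ring sits one carbon away from C1. Both geometries and energies were produced by OrbMol v2 (a neural network potential).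

The drawing leaves several matters open. On which side of the carbonyl does C1 stand before and after the turn? What becomes of C2-N3 and of the bond angles at N3 along the way? Does the chloromethyl arm hold still? What does the passage cost?

At the start C1 stands on the side of O6, and at the end H3 does. Two torsion angles follow the turn through its three points. The torsion angle O6-C2-N3-H3 is about -165° at the start, 119° at the transition state and about 10° at the end. The dihedral angle O6-C2-N3-C1 reads -116° at the saddle, against about -15° at the start and about 175° at the end. At the transition state C1 and H3 straddle the carbonyl plane and lean away from O6.

The bonds at the carbonyl carbon come next. C2-N3 moves from 1.37 Å through 1.45 Å in the transition state to 1.37 Å. C2-C4 keeps the value 1.52 Å from start to end. The geometry at nitrogen is read from the angle total. The total of the bond angles around N3 goes from 353° at the start to about 335° in the transition state and to 358° at the end. Only one of the two ways over the top was computed.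

The chloromethyl arm has a part in the motion. C2-C4 turns as well on the way. The dihedral angle O6-C2-C4-Cl7 reads -114° at the transition state, against about 150° at the start and about -105° at the end.

Values are gas-phase electronic energy, measured from the starting form, unless said otherwise. The turn demands a barrier of 14.3 kcal/mol in electronic energy. The path was followed from one initial conformer. Counted from the start, the final form is 1.7 kcal/mol higher in electronic energy. The profile also holds 12.6 kcal/mol in electronic energy for the reverse step. OrbMol v2 imitates ωB97M-V with def2-TZVPD. Alongside these values stands a free energy barrier of 15.0 kcal/mol at 298 K and one atmosphere (low modes treated after Grimme). In free energy at 298 K, end minus start is 2.5 kcal/mol.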